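Which bonds change in `COc1ccc([C:2](=[O:7])[CH2:6][B:4](C)C)cc1>>COc1ccc([C:2]([O:7][B:4](C)C)=[CH2:6])cc1`, and how high is the barrier of this step?

B4-O7 has to form and B4-C6 has to break. C6-C2 rises to a double bond and C2-O7 drops to a single bond, all in the same step.

The reactant is a ketone. Its carbonyl carbon C2 carries the carbonyl oxygen O7, a benzene ring and the methylene carbon C6. C6 in turn carries B4, a boron atom with two methyl groups. The six-membered ring bears a methoxy group opposite the carbonyl carbon, and none of the bonds of the ring or of the methoxy group changes.

In the product the boron atom stands on O7, with its two methyl groups still in place, and C6 is a terminal methylene carbon joined to C2 by a double bond. C2 keeps the ring and holds O7 by a single bond. The product is a boron enolate. B4 thus moves from carbon to oxygen across the chain of C6, C2 and O7, and its two methyl groups travel with it. The two ends of the chain trade places: the oxygen end gains the boron and loses its double bond, and the carbon end loses the boron and gains one.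

A count of bonds at each atom, with a double bond counted as two, comes out alike on both sides: B4 has three, C2 and C6 have four each, and O7 has two. Neither structure as drawn bears a formal charge. One saddle point links the two minima, and the question left is its height above the reactant.

Energies are electronic, at B3LYP-D3(BJ)/def2-SVP; the barrier is counted from the minimum at the reactant end of the path; each number in a solvent rests on single points at the gas-phase geometries and is set against the gas phase; 0.5 kcal/mol or less counts as about the same. The calculation finds for this shift of B4 from C6 to O7 a barrier of 7.4 kcal/mol in the gas phase. With the conductor-like model, acetonitrile raises the barrier by 0.8 kcal/mol; toluene raises it by 0.3 kcal/mol: the second counts as about the same as in the gas phase. With SMD, acetonitrile raises the barrier by 0.7 kcal/mol; toluene raises it by 0.4 kcal/mol: the second counts as about the same as in the gas phase. For each solvent the two continuum models, the conductor-like one and SMD, give barriers within 0.5 kcal/mol of each other. The charges are IAO charges. The labelled atoms are the carbonyl carbon C2, the methylene carbon C6, the boron atom B4 and the carbonyl oxygen O7 of the reactant as drawn, and the bonds that change at them are B4-O7, which forms, B4-C6, which breaks, C6-C2, which rises to a double bond, and C2-O7, which drops to a single bond. The labelled atoms bear 0.11 e less charge, whatever its sign, at the transition state than at the reactant end of the path. In every 100 steps computed alike whose labelled atoms bear over 0.10 e less charge, signs aside, at the transition state, acetonitrile in the conductor-like model lowers the barrier in 31, raises it in 34 and leaves it about the same in 35: this step belongs to the 34 with the higher barrier; in SMD acetonitrile raises this step's barrier.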